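The forecaster could see the drawn structures, the bonds that change, the level and the medium, and it saw no number of the calculation. The step as drawn is `C1CO[B:8]([C@H:6]2[CH:9]=[CH:1][C:7](C3CC3)=[CH:4]2)O1>>C1CO[B:8]([C@H:9]2[CH:1]=[C:7](C3CC3)[CH:4]=[CH:6]2)O1`. As drawn, from left to right, this step is a [1,5]-sigmatropic shift of a boryl group around a cyclopentadiene ring. The two sides of this step are mirror images of one molecule, which a drawing without stereo marks does not show: the step is degenerate.

The drawn molecule holds a five-membered carbon ring and a five-membered ring made of boron, two oxygens and two carbons. In the reactant, B8 stands on C6, a saturated ring carbon joined to C9 and C4. C9-C1 and C7-C4 are drawn double, and C7 bears the cyclopropyl group. In the product, B8 stands on C9. B8-C9 forms and B8-C6 breaks. C6-C4 and C1-C7 rise to a double bond, while C9-C1 and C7-C4 drop to a single bond.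

The forecaster reasoned that the empty orbital on boron would let B8 bridge C6 and C9 with both carbon contacts partly made. That bridging was expected to keep the migration low in energy. The forecaster argued that the ring oxygens should donate into the same empty orbital. Such donation was expected to blunt the electrophilicity of boron and to raise the barrier above that of a more Lewis-acidic boron. The barrier estimate was expected to come from the balance of these two effects. The forecaster reasoned that reactant and product were mirror-image arrangements of one connectivity. B8-C6 and B8-C9 were therefore expected to be equal at the saddle point, each stretched beyond a normal boron-carbon single bond. The forecaster concluded that the transition state should be central by construction.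

The geometry of the saddle point comes first. The optimised structure has a single imaginary frequency of 382i cm-1. The reactant minimum has B8-C6 at 1.58 Å at the reactant end of the path, and the saddle point has B8-C6 at 1.76 Å at the transition state. The forecast of 2.00 Å for B8-C6 came out 0.24 Å too long. On the side of the new bond, the product minimum has B8-C9 at 1.58 Å at the product end of the path, and the saddle point has B8-C9 at 1.77 Å at the transition state. The forecast of 2.00 Å for B8-C9 came out 0.23 Å too long. B8-C9 at the transition state, 1.77 Å, and B8-C6, 1.76 Å, are about the same.

The height of that saddle point comes next. The level is ωB97M-V/def2-TZVP//B3LYP-D3(BJ)/def2-SVP in the gas phase, the energies are given in electronic energy and a barrier is counted from the reactant at its lowest located minimum, unless something else is named. The two ends of the step are separated by a reaction energy of 0.0 kcal/mol at ωB97M-V/def2-TZVP//B3LYP-D3(BJ)/def2-SVP in the gas phase, in electronic energy, between the reactant and the product, each at its lowest located minimum. With a continuum around the molecule, the barrier, counted from the reactant at its lowest located minimum, moves by 0.7 kcal/mol on the way from the gas phase into the SMD (solvation model based on density) continuum model of acetonitrile, at B3LYP-D3(BJ)/def2-SVP, in electronic energy: the two values count as about the same. One set of structures, the saddle point and the minima on both sides as optimised at B3LYP-D3(BJ)/def2-SVP, gives a barrier in electronic energy above the reactant at its lowest located minimum in the gas phase of 13.7 kcal/mol at B3LYP-D3(BJ)/def2-SVP, 14.4 kcal/mol at B3LYP-D3(BJ)/6-31G(d), 11.9 kcal/mol at M06-2X/6-31G(d), 10.4 kcal/mol at PBE0-D3(BJ)/def2-SVP and 14.1 kcal/mol at ωB97M-V/def2-TZVP. The blind forecast of 18.0 kcal/mol for the barrier in electronic energy above the reactant at its lowest located minimum at ωB97M-V/def2-TZVP//B3LYP-D3(BJ)/def2-SVP in the gas phase came out 3.9 kcal/mol too high.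

The bonding at the saddle point remains. Bond orders are Wiberg bond orders in the IAO basis and charges are IAO charges, at B3LYP-D3(BJ)/def2-SVP. The computed structure has B8-C9 with a bond order of 0.51 at the transition state and B8-C6 with a bond order of 0.53. Within the ring it has C6-C4 with a bond order of 1.28 and C1-C7 with a bond order of 1.40. Beside them stand C9-C1 with a bond order of 1.31 and C7-C4 with a bond order of 1.42. The boron atom carries a charge of 0.50 e on B8 at the reactant end of the path and a charge of 0.50 e on B8 at the transition state. The ring carbon C6 carries a charge of -0.26 e on C6 at the reactant end of the path and a charge of -0.21 e on C6 at the transition state, and C9 carries a charge of -0.14 e on C9 at the reactant end of the path and a charge of -0.20 e on C9 at the transition state. In the motion across the saddle point, B8-C9 makes up 53% of the stretching of the two forming and breaking bonds in the imaginary mode, and B8-C6 makes up 47% of the stretching of the two forming and breaking bonds in the imaginary mode. Along the path the bonds change in one stage. B8-C9 stands at 54% of its change in bond order at the transition state, and B8-C6 stands at 44% of its change in bond order. On average the two forming and breaking bonds stand at 49% of their change in bond order. The blind forecast that the transition state would be central holds: the transition state is central.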